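Two groups sit on the reacting carbons of `COC(=O)c1ccc([C:5]#[N+:6][N-:9][C:2](OC)=[O:7])cc1>>COC(=O)c1ccc(-[c:5]2[o:7][c:2](OC)[n:9][n:6]2)cc1`: C5 bears a benzene ring with a methyl ester group in the para position, and C2 bears a methoxy group. As drawn, from left to right, this step is a ring closure of an N-acyl nitrile imine to a 1,3,4-oxadiazole. The ring closes through the carbonyl oxygen of the alkoxycarbonyl group on nitrogen, not through that group's alkoxy oxygen. The reactant is a nitrile imine with a pair of formal charges, positive on N6 and negative on N9. In it, C5 is triply bonded to N6, N6 is singly bonded to N9, and N9 is singly bonded to the carbonyl carbon C2. C2 is double-bonded to O7, and O7 has no other partner. The product is an oxadiazole with no formal charges. Its ring is five-membered and consists of two carbons, two neighbouring nitrogens and one oxygen. The new bond is C5-O7, and no bond breaks. C5 and C2 are the two ring carbons, O7 is the ring oxygen, and N6 and N9 are the two ring nitrogens. C5 has two bonded neighbours in the reactant and three in the product: the benzene carbon, N6 and O7. O7 has one bonded neighbour in the reactant and two in the product. C2-O7 drops to a single bond. N9-C2 rises to a double bond. C5-N6, a triple bond in the reactant, is a double bond in the Kekulé form of the product. The comparison is of electronic energies in the gas phase; reaction energies are differences between the reactant and the product, each at its lowest located minimum; one set of geometries, optimised at B3LYP-D3(BJ)/def2-SVP, serves both levels. This step's reaction energy is -27.9 kcal/mol at M06-2X/def2-TZVP and -31.2 kcal/mol at ωB97M-V/def2-TZVP; that is a shift of -3.3 kcal/mol. For this class (134 counted steps), the shift has its median at -3.3 kcal/mol; -3.6 kcal/mol to -3.1 kcal/mol holds eight of ten; this step is among those counted and lies inside that span. On a further step of the class, the class's rule gives that step's reaction energy at ωB97M-V/def2-TZVP as the one at M06-2X/def2-TZVP less 3.3 kcal/mol, with a margin of 0.3 kcal/mol (how far that span reaches from its median); what the margin covers is the shift's spread among the counted steps, not the error of either level. On this step -27.9 kcal/mol less 3.3 kcal/mol gives -31.2 kcal/mol, which is the value computed at ωB97M-V/def2-TZVP to the tenth.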